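`c1[c:3]([Cl:1])[c:4]([cH:6]cc1)-[c:5]1[c:7](n2c(ccc(c2)C)[n:2]1)NCc1ccccc1` is compound P. The walk starts at the methyl group on the pyridine half of an imidazopyridine, crosses the ring-fusion nitrogen into the imidazole half, passes the amine that leads out to a benzyl group, and stops at C5. There a chlorinated benzene ring hangs on through C4, and the axis C4-C5 joins carbon to carbon. The step, each time, is the passage of two joined aromatic rings through a common plane. Of the four atoms beside the axis of compound P, C3 bears a chlorine, C6 bears a hydrogen, C7 bears a nitrogen substituent and N2 is bare. The origin of coordinates and energies is a neural network potential, OrbMol v2. In the flat form of compound P C3 lines up with N2, and C6 with C7. Before the turn the twist of one ring against the other of compound P is about 70°, at the transition state 10°, after the turn about 55°. At the transition state, where C3 of compound P meets N2, Cl1···N2 is down to 2.91 Å.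

`c12n[c:8]([NH:12]C(=O)Nc3c(cc(F)cc3)F)[n:9](-[c:13]3[cH:11]ccc[c:14]3Cl)[c:15]1cccc2` is compound Q. Here the walk opens at a difluorophenyl ring, follows its amine nitrogen into a urea carbonyl, and leaves the urea through N12 to reach C8 of a benzimidazole. The next atom along, N9, holds a chlorinated benzene ring through C13, and this time the axis runs from a ring nitrogen to a carbon. Of the four atoms beside the axis of compound Q, C8 bears a nitrogen substituent, C15 belongs to a fused ring, C14 bears a chlorine and C11 bears a hydrogen. At the saddle point C8 of compound Q faces C11 and C15 faces C14. The twist about N9-C13 of compound Q is about 80° before the turn, 13° at the saddle and about 65° after the turn. At the saddle point, where C8 of compound Q meets C11, N12···H11 is down to 2.05 Å.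

`C1CCN(C1)C(c1c[n:18][n:17]([c:21]1[NH:19]C(c1c(cccc1)Cl)=O)-[c:16]1[c:20](ccc[cH:23]1)Cl)=O` is compound R. This walk begins in a saturated pyrrolidine ring, whose nitrogen forms an amide with a carbonyl on a pyrazole. From that carbon of the pyrazole the path moves on to C21, which leads out through N19 to a chlorobenzoyl amide, and then to N17, where a chlorinated benzene ring sits through C16. Again a ring nitrogen anchors the axis. Around N17-C16 of compound R, C21 bears a nitrogen substituent, N18 is bare, C20 bears a chlorine and C23 bears a hydrogen. Going through the plane brings C21 of compound R past C23 and N18 past C20. Before the turn the angle between the two ring planes of compound R is about 65°, at the transition state 5°, after the turn about 65°. Where C21 of compound R passes C23, the nearest approach is N19···H23 at 2.20 Å. The potential imitates ωB97M-V/def2-TZVPD.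

Every turn is now set out, and one comparison remains. How do the barriers rank? The scale is gas-phase electronic energy, from the starting form. The turn takes a climb of 4.9 kcal/mol to the saddle point for compound P, and the same motion meets a saddle point 12.7 kcal/mol above the start for compound R. The remaining case demands a 29.2 kcal/mol barrier for compound Q. A single starting conformer stands behind each barrier. End minus start of compound P is 0.1 kcal/mol, too little to call one the lower. End minus start of compound Q comes to 0.5 kcal/mol, and the two count as level. The barriers rise in the order compound P, compound R, compound Q. The end of compound R lies at 0.7 kcal/mol against the start, which counts as level. The molecules differ in more than the groups next to the axis. Compound P carries a benzylamine and a methyl group, compound Q a urea ending in a difluorophenyl ring, and compound R a pyrrolidine amide and a chlorobenzoyl amide, while the rings holding the axes are an imidazole, a benzimidazole and a pyrazole. One way over the top was computed in each molecule, and others may exist.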